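The groups at the reacting atoms can be read from the reaction as drawn, `COC(=O)[C:3](C#N)=[N+:4]=[N-:9].CO[C:6]#[CH:5]>>COC(=O)[C@@:3]1(C#N)[N:4]=[N:9][C:6](OC)=[CH:5]1`. The step drawn here, read from left to right, is a 1,3-dipolar cycloaddition of a diazo compound to an alkyne. The diazo compound, `COC(=O)[C:3](C#N)=[N+:4]=[N-:9]`, has C3 at one end of a chain of three atoms, C3, N4 and N9. Besides N4, C3 carries two groups: a methyl ester, attached through its carbonyl carbon, and a cyano group, attached through its carbon. C3 carries no hydrogen. N4 is bonded to C3 and N9 and has no other neighbour; it bears the formal positive charge, and the terminal N9 bears the formal negative charge. The alkyne, `CO[C:6]#[CH:5]`, has two unlike ends. C6 bears a methoxy group, attached through oxygen, and the terminal C5 bears a hydrogen. Neither alkyne carbon carries a formal charge.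

The drawing pairs the ends of the two molecules in one way: C3 meets C5, and N9 meets C6. The carbon with the ester and cyano groups is thus joined to the carbon with the hydrogen, and the terminal nitrogen to the carbon with the methoxy group. Two bonds form, C3-C5 and N9-C6. C3-N4 drops to a single bond, and C5-C6 drops from a triple to a double bond. No bond breaks, and no atom leaves.

The product, `COC(=O)[C@:3]1(C#N)[CH:5]=[C:6](OC)[N:9]=[N:4]1`, is new in its five-membered ring of three carbons and two nitrogens, and it has no formal charges. C3 now bears the ester, the cyano group, N4 and C5, and is drawn with a defined configuration. C6 now bears the methoxy group and N9, and C5 keeps its hydrogen.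

On geometries from B3LYP-D3(BJ)/def2-SVP throughout: electronic energies in the gas phase, with barriers from the separated molecules. -6.5 kcal/mol: by so much this step's barrier moves from B3LYP/def2-SVP, 22.6 kcal/mol, to B3LYP-D3(BJ)/def2-SVP, 16.1 kcal/mol. Over 226 steps of the class, computed alike, that change has a median of -7.9 kcal/mol; its middle eight tenths run from -9.7 kcal/mol to -6.2 kcal/mol: this step lies inside that span. What to allow for on a next step of this class computed alike: 1.8 kcal/mol around the barrier at B3LYP/def2-SVP with the class's median added, as in eight of ten or more of these steps. Held against this step: the sum, 14.7 kcal/mol, lies 1.4 kcal/mol from the barrier at B3LYP-D3(BJ)/def2-SVP, 16.1 kcal/mol: inside the allowance.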